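`CC(C)/[CH:7]=[S+:5]/[O-:4].C[C:2]#[C:3]Br>>CC(C)[C@@H:7]1[S:5][O:4][C:3](Br)=[C:2]1C`

`C1CC1/[CH:7]=[S+:5]/[O-:4].C[C:2]#[C:3]Br>>C[C:2]1=[C:3](Br)[O:4][S:5][C@H:7]1C1CC1`

Taken from left to right as drawn, the one reaction is a 1,3-dipolar cycloaddition of a sulfine (a thiocarbonyl oxide) to an alkyne and so is the other.

The single change between the two structures is the group on C7: an isopropyl group in the isopropyl member, a cyclopropyl group in the cyclopropyl member. The left-hand side of each reaction holds two molecules. One is the sulfine, with C7 double-bonded to S5, the positive charge on S5, and the negative charge on O4, which is bonded to S5. The other is the alkyne, with a methyl group on C2 and a bromine on C3. The right-hand side holds one neutral molecule, a ring of five atoms running C7, S5, O4, C3, C2. Two bonds are new there: C7-C2 and O4-C3. No link between two atoms is gone. C7-S5 drops to a single bond, and C2-C3, a triple bond on the left, is a double bond on the right. The varied group sits directly on C7, an atom whose bonds change. On the left-hand side it is attached to the carbon end of the sulfine; on the right-hand side it is attached to the same atom, now the ring carbon between S5 and C2.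

Lower means further towards the negative; at 1.0 kcal/mol or less apart, two reaction energies are too close to call; a reaction energy is, for both members, the difference between the separate, relaxed molecules of the two sides, left-hand side subtracted from right-hand side; what is compared throughout is the reaction energy at B3LYP-D3(BJ)/def2-SVP in the gas phase; the same structures, optimised at B3LYP-D3(BJ)/def2-SVP, are used for both kinds of energy, and the harmonic frequencies come from that level; each free energy is that of ideal gases at 1 atm and 298.15 K; both reactions join two molecules into one; the entropy lost with the free motion of two molecules enters only the free energy, with a plus sign.

In electronic energy the isopropyl member shows a reaction energy of -67.7 kcal/mol, the cyclopropyl member one of -65.5 kcal/mol, so that the isopropyl member lies 2.2 kcal/mol lower.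

For the reaction energy in free energy the calculation returns -50.9 kcal/mol for the isopropyl member and -49.3 kcal/mol for the cyclopropyl member, so that the isopropyl member lies 1.6 kcal/mol lower.

Run the cyclopropyl member's reaction forwards and the isopropyl member's backwards, on paper: the energy of that exchange is the cyclopropyl member's reaction energy less the isopropyl member's.

On going from electronic energy to free energy the reaction energy of the isopropyl member shifts by +16.8 kcal/mol, the one of the cyclopropyl member by +16.2 kcal/mol; the difference reads +2.2 kcal/mol in electronic energy and +1.6 kcal/mol in free energy and so changes by 0.6 kcal/mol.

The count for this class covers 566 pairs built from 461 reactions: 0.6 kcal/mol is the median size of a difference's change, 17.2 kcal/mol that of a reaction energy's shift; in eight pairs out of ten the change is 1.0 kcal/mol or less; a lower member is named in electronic energy in 435 pairs; in free energy that member stays lower in 403, gives way in none, and the call is too close in 32; this pair was itself counted.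

On a further pair from this class, take the difference as it stands in electronic energy and use that value in free energy: eight pairs out of ten stay within 1.0 kcal/mol; of the 435 ranked pairs the ranking survives in 403; the 0.6 kcal/mol of a difference compares with 17.2 kcal/mol for a reaction energy on its own: at least double; what is measured is the change of the kind of energy, not the error of the harmonic treatment.

In this pair the difference changes by 0.6 kcal/mol, within the rule's 1.0 kcal/mol; and the isopropyl member keeps the lower reaction energy from electronic energy to free energy.

How often such an estimate holds was counted on some computed cases of the class; for further cases it may hold less often.

A basis as small as def2-SVP describes oxidised sulfur poorly. On the same geometries the more reliable ωB97M-V/def2-TZVP gives electronic reaction energies of -55.9 kcal/mol for the isopropyl member and -54.7 kcal/mol for the cyclopropyl member. In free energy, by the same corrections as above, they become -39.1 kcal/mol for the isopropyl member and -38.5 kcal/mol for the cyclopropyl member, so there the two reaction energies are too close to rank.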